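`N#C[C:8]1=[CH:2][C@@H:7]2[CH:9]=[C:4](c3ccccc3)[C@H:11]1[CH2:3][CH2:10]2`

Note to self, reading the drawing: a cyano group sits on C8 and a phenyl group on C4, and these two carbons stand next to the bridgehead C11, while C2 and C9 carry only hydrogen. The step as drawn: `N#C[C:8]1=[CH:2][C@@H:7]2[CH:9]=[C:4](c3ccccc3)[C@H:11]1[CH2:3][CH2:10]2>>N#C[c:8]1[cH:11][c:4](-c2ccccc2)[cH:9][cH:7][cH:2]1.[CH2:3]=[CH2:10]`. As drawn, from left to right, this step is a retro-Diels-Alder loss of an alkene from a bicyclooctadiene to an arene.

The one molecule on the left is a bicyclic nitrile with its phenyl group attached to a ring carbon. C7 and C11 are its bridgeheads, each with one hydrogen, and the saturated bridge between them is C3 and C10, two methylene groups. The right side holds two molecules. One is a benzene ring bearing the cyano group and the phenyl group, with C11 as the ring carbon between the two substituted positions. The other is ethene, made of C3 and C10.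

Two bonds break: C7-C10 and C11-C3. No new pair of atoms is joined, since every bond on the right links atoms already bonded on the left. C3-C10 rises to a double bond. The carbons C2, C4, C7, C8, C9 and C11 make up one ring on the left, and the same carbons make up the benzene ring on the right. In the reactant C8-C2 and C9-C4 are drawn double, and C7-C2, C7-C9, C4-C11 and C11-C8 are drawn single. In the product all six are bonds of the benzene ring.

The class is one in which one molecule becomes two; a reaction energy here is the product side's energy less the reactant side's, taken between the separate, relaxed molecules of the two sides; geometries, harmonic frequencies and energies are all computed at B3LYP-D3(BJ)/def2-SVP in the gas phase; each species counts as an ideal gas at 1 atm, 298.15 K. For this step the calculation gives a reaction energy of 1.5 kcal/mol in electronic energy and of -15.1 kcal/mol in free energy: its correction is -16.6 kcal/mol. By itself the entropy term is -13.3 kcal/mol: each of the two products has translation and rotation of its own, where the one reactant had a single share; beside the entropy term stands -3.3 kcal/mol of zero-point energy and thermal enthalpy. Taking every class together, over 8,144 computed steps in which one molecule becomes two, none larger than 24 non-hydrogen atoms, the corrections have their median at -15.1 kcal/mol; -17.1 kcal/mol to -13.3 kcal/mol holds four in five; for a similar step of a class not counted here: take 15.1 kcal/mol off its electronic reaction energy; margin 2.0 kcal/mol. That margin comes from the steps counted, most of which lose a small molecule, and does not hold for every class: many steps that split a molecule take off about 18 kcal/mol. The 149 steps counted for this class have their median correction at -16.5 kcal/mol, and four in five of the corrections lie between -17.0 kcal/mol and -15.8 kcal/mol; the step told here stands inside that range. On a further step of the class the estimate of the reaction energy in free energy is its electronic reaction energy less 16.5 kcal/mol, give or take 0.7 kcal/mol (how far that range reaches from its median); both margins are on the correction between the two kinds of energy, neither on the level's own error. Worked on this step, the rule by the count of molecules gives -13.6 kcal/mol; computed: -15.1 kcal/mol; 1.5 kcal/mol apart, inside the count's margin of 2.0 kcal/mol. The class's rule yields 1.5 kcal/mol less 16.5 kcal/mol, that is -15.0 kcal/mol, and leaves 0.1 kcal/mol to the computed -15.1 kcal/mol: inside the class's margin of 0.7 kcal/mol; of the two the class's rule lands nearer.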